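`C[C:2]1=[CH:4][C@@H:8](Cl)[O:1]1>>C[C:2](/[CH:4]=[CH:8]\Cl)=[O:1]` and `C[C:2]1=[CH:4][C@@H:8](F)[O:1]1>>C[C:2](/[CH:4]=[CH:8]\F)=[O:1]`.

The two reactions shown share their class: either one, taken from left to right as drawn, is a four-electron ring opening of a 2H-oxete. The single change between the two structures is the group on C8: chlorine in the chloro member, fluorine in the fluoro member. The left-hand side of each reaction holds a four-membered ring of one oxygen atom and three carbon atoms, with a methyl group on its ring double bond. The right-hand side holds an open-chain methyl ketone that carries a halogen-bearing vinyl group. In both reactions the O1-C8 bond breaks and the ring opens. O1-C2 rises to a double bond, C4-C8 rises to a double bond, and C2-C4 drops to a single bond. The changed group sits directly on C8, an atom whose bonds change, on each side: on the left-hand side C8 is the ring carbon bonded to O1 and C4, and on the right-hand side it is the terminal atom of the C4-C8 double bond.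

Two reaction energies within 1.0 kcal/mol of each other are too close to call; otherwise the more negative one is named as the lower; the four numbers rest on the structures optimised at B3LYP-D3(BJ)/def2-SVP, on which the harmonic frequencies are computed at the same level; for both members the reaction energy is taken between the reactant and the product, each at its lowest located minimum, right-hand side less left-hand side; what is compared throughout is the reaction energy at B3LYP-D3(BJ)/def2-SVP in the gas phase; in the free energies the temperature is 298.15 K and each molecule is an ideal gas at 1 atm. In electronic energy, -26.1 kcal/mol is computed as the reaction energy of the chloro member, -23.9 kcal/mol as that of the fluoro member: a difference of 2.2 kcal/mol, and the chloro member lies lower. In free energy the reaction energy of the chloro member is -26.9 kcal/mol and that of the fluoro member -25.0 kcal/mol: a difference of 1.9 kcal/mol, and the chloro member lies lower. The difference, the fluoro member's reaction energy less the chloro member's, is itself a reaction energy: that of a formal exchange, the fluoro member's reaction run forwards and the chloro member's run backwards. On going from electronic energy to free energy the reaction energy of the chloro member shifts by -0.8 kcal/mol, the one of the fluoro member by -1.1 kcal/mol; the difference between the two changes by 0.3 kcal/mol, from +2.2 kcal/mol to +1.9 kcal/mol. The count for this class covers 368 pairs built from 264 reactions: 0.4 kcal/mol is the median size of a difference's change, 1.4 kcal/mol that of a reaction energy's shift; in eight pairs out of ten the change is 0.7 kcal/mol or less; a lower member is named in electronic energy in 303 pairs; in free energy that member stays lower in 290, gives way in none, and the call is too close in 13; that count includes this pair. For a pair of the class that was not counted, the difference in electronic energy serves as the estimate in free energy, to within 0.7 kcal/mol eight times out of ten; the lower member stays the lower in 290 of 303 pairs that can be ranked; the 0.4 kcal/mol of a difference compares with 1.4 kcal/mol for a reaction energy on its own: at least double; the counts compare one setting with the other and give no verdict on the harmonic treatment. In this pair the difference changes by 0.3 kcal/mol, within the rule's 0.7 kcal/mol; the chloro member stays the lower member, in electronic energy and in free energy.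

How often such an estimate holds was counted on some computed cases of the class; for further cases it may hold less often.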